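On seeing `C[C:3](=O)[CH:5](C)C.N/[CH:1]=[CH:7]\O>>C[C:3](=O)[CH:7](O)[CH:1](N)[CH:5](C)C`, the forecaster thought of a formal insertion of the double bond joining C1 and C7 into the single bond joining C3 and C5.

What do the two molecules bring? Partner A is `C[C:3](=O)[CH:5](C)C`, which bears C3 and C5, and partner B is `N/[CH:1]=[CH:7]\O`, which bears C1 and C7. C3 is the carbonyl carbon of a ketone that carries a methyl group and an isopropyl group, and C5 is the central carbon of that isopropyl group. In the other molecule C7 carries the hydroxyl group and C1 the amino group, and a double bond joins them. Reading across the arrow, C3-C7 and C5-C1 form, C5-C3 breaks and C7-C1 drops to a single bond.

Which carbon of the double bond moves on C3? The forecaster reasoned that the amino group on C1 would place the highest electron density on C7. C7 should then reach for the carbonyl carbon C3, much like an enol attacking a ketone in an aldol step. Positive charge should gather on C1 as that attack develops. The forecaster pictured that center pulling the isopropyl group across from C3.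

How hard should this be? The forecaster argued that the barrier would carry the cost of cleaving a carbon-carbon single bond. It should stand above that of ordinary aldol steps.

How should the saddle point look? The forecaster pictured C3-C7 as the bond nearest completion, with C5-C1 still long and C5-C3 only beginning to stretch. With all three coordinates weighed, the transition state should be central between reactant and product.

What does the optimised structure give for the bond between C3 and C7? Against C3-C7 measuring 1.53 Å at the product end of the path, the saddle point has C3-C7 measuring 1.59 Å at the transition state. The forecast of 1.95 Å for C3-C7 came out 0.36 Å too long.

And the bond between C5 and C1? Here the reference is C5-C1 measuring 1.56 Å at the product end of the path, and the saddle point has C5-C1 measuring 2.54 Å at the transition state. The forecast of 2.25 Å for C5-C1 came out 0.29 Å too short.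

The bond that breaks is the third length to settle: the calculation has C5-C3 measuring 1.52 Å at the reactant end of the path, then C5-C3 measuring 2.03 Å at the transition state.

How far has each bond come by the saddle point? Bond orders are Wiberg bond orders in the IAO basis and charges are IAO charges, at B3LYP-D3(BJ)/def2-SVP. C3-C7 has made 87% of its change in bond order at the transition state, and C5-C1 has made 18% of its change in bond order. C5-C3 has made 47% of its change in bond order. By both length and bond order, that bond is further along in breaking than the forecaster pictured. On average the three forming and breaking bonds stand at 51% of their change in bond order. In bond orders the structure has a C3-C7 bond order of 0.83, a C5-C1 bond order of 0.18 and a C5-C3 bond order of 0.52. It comes with a synchronicity of 0.64 at the transition state. On the position of the saddle point, the blind forecast that the transition state would be central holds: the saddle point is central. The path runs in one stage, and along the path C5-C1 lags behind C3-C7.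

Which pair of frontier orbitals lies closer in energy? Partner B brings the HOMO of partner B at -4.9 eV at B3LYP-D3(BJ)/def2-SVP, and partner A brings the LUMO of partner A at -0.4 eV at B3LYP-D3(BJ)/def2-SVP. The gap from the HOMO of partner B to the LUMO of partner A at B3LYP-D3(BJ)/def2-SVP, 4.5 eV, is smaller than the gap from the HOMO of partner A to the LUMO of partner B at B3LYP-D3(BJ)/def2-SVP, 7.9 eV.

What does the climb cost? Unless something else is named, an energy here is an electronic energy at M06-2X/def2-TZVP on geometries from B3LYP-D3(BJ)/def2-SVP in the gas phase, and a barrier is counted from the complex of the two partners. On the price of reshaping the partners, the electronic distortion energy of partner B at B3LYP-D3(BJ)/def2-SVP in the gas phase, 26.9 kcal/mol, is smaller than that of partner A, 68.8 kcal/mol. Their contact at the saddle point brings an electronic interaction energy of -53.7 kcal/mol between the two distorted partners at the transition state at B3LYP-D3(BJ)/def2-SVP in the gas phase. The step as a whole comes with a reaction energy of -13.8 kcal/mol in electronic energy between the minima at the two ends of the path at M06-2X/def2-TZVP//B3LYP-D3(BJ)/def2-SVP in the gas phase. From the separated molecules the calculation has a barrier of 42.1 kcal/mol in electronic energy above the separated molecules at B3LYP-D3(BJ)/def2-SVP in the gas phase. From the complex, the climb comes to a barrier of 56.9 kcal/mol in electronic energy above the complex of the two partners at M06-2X/def2-TZVP//B3LYP-D3(BJ)/def2-SVP in the gas phase. The blind forecast of 48.0 kcal/mol for the barrier in electronic energy above the complex of the two partners at M06-2X/def2-TZVP//B3LYP-D3(BJ)/def2-SVP in the gas phase came out 8.9 kcal/mol too low.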